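`C[N:2]([CH:6]=O)[CH2:4][CH2:9]O`

Start with the ring of four atoms at the saddle point of this step, N2, C4, C9 and C6, and with the step as drawn: `C[N:2]([CH:6]=O)[CH2:4][CH2:9]O>>C[N:2]=[CH2:4].O=[CH:6][CH2:9]O`. In this step, as in every member of its class, a carbon-carbon bond forms, a carbon-carbon bond breaks, a carbon-nitrogen bond breaks and a carbon-nitrogen single bond becomes a double bond; the members are steps that start from one molecule, all from two public data sets and recomputed here. For the class it counts which bonds change and which of them share an atom, nothing else in the molecule; no member has more than 10 non-hydrogen atoms. What is the reactant? You have one open-chain amide, `C[N:2]([CH:6]=O)[CH2:4][CH2:9]O`. Its nitrogen, N2, bears three groups: a methyl group, the formyl carbon C6 and the methylene carbon C4. What sits at the other reacting carbons? C6 carries a doubly bonded oxygen and one hydrogen. C4 is joined to a second methylene carbon, C9, and C9 carries a hydroxyl group. Which bonds change? N2-C6 breaks, and the formyl carbon is parted from the nitrogen. C4-C9 breaks, and the two-carbon chain is parted between its methylene carbons. C9-C6 forms, a new bond between the hydroxyl-bearing carbon and the formyl carbon. C4-N2 rises to a double bond. What do you get? One molecule gives two. The new double bond belongs to the imine `[CH2:4]=[N:2]C`, in which C4 is a methylene end. The new carbon-carbon bond belongs to the aldehyde `O=[CH:6][CH2:9]O`, in which C6 is the aldehyde carbon and C9 now bears two hydrogens, the hydroxyl group and C6. Both barriers count from the minimum at the reactant end of the path, at B3LYP-D3(BJ)/def2-SVP, with geometries and harmonic frequencies of that level, as an ideal gas at 298.15 K and 1 atm; in this class one molecule passes through the saddle point. Zero-point energy, thermal enthalpy and entropy all change on the way up; the first two changes, and minus the temperature times the third, make the electronic barrier a free energy of activation. This step's barrier: 98.4 kcal/mol in electronic energy, 95.4 kcal/mol in free energy; the correction is -3.0 kcal/mol. 151 of this class's steps give a median correction of -3.0 kcal/mol; their middle four fifths span -4.1 kcal/mol to -1.5 kcal/mol; the step told here lies inside that range. To estimate a further step of this class, take 3.0 kcal/mol off its electronic barrier and expect to be within 1.5 kcal/mol, as for at least four in five counted steps. Here: 95.4 kcal/mol with the median correction, 95.4 kcal/mol by the calculation: 0.0 kcal/mol apart, inside the margin.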